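How far along its path does the saddle point lie when this ring gives up carbon dioxide, and does this step go with others of its class?

Begin at the reactant end of the path, before any bond has started to change. The reactant, with its reacting atoms labelled, is `COC[n:6]1[n:7][c:8](-c2ccccc2)[o:4][c:1]1=O`, and the whole reaction as drawn is `COC[n:6]1[n:7][c:8](-c2ccccc2)[o:4][c:1]1=O>>COC[N-:6][N+:7]#[C:8]c1ccccc1.O=[C:1]=[O:4]`. The step drawn here, read from left to right, is a loss of carbon dioxide from a 1,3,4-oxadiazol-2(3H)-one to a nitrile imine.

Let us walk round the reactant atom by atom. It holds a five-membered ring made of two nitrogens, two carbons and one oxygen. Start at N6, which is bonded to N7 and to C1 and carries the methoxymethyl group outside the ring. N7 has no substituent and is drawn with a double bond to C8. C8 carries the phenyl group and is bonded to the ring oxygen O4. O4 is bonded to C1. C1 carries a carbonyl oxygen outside the ring and is bonded back to N6.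

Now read the right-hand side of the reaction against the left. Two bonds break in this step: C8-O4 and N6-C1. The ring is cut at these two places, and two molecules result. One of them is `O=[C:1]=[O:4]`, carbon dioxide, built from C1, its carbonyl oxygen and O4. C1-O4 rises to a double bond. The other is the nitrile imine `COC[N-:6][N+:7]#[C:8]c1ccccc1`, an open chain that runs from N6 through N7 to C8. C8-N7, drawn as a double bond in the reactant, is drawn as a triple bond in this product. N7 carries a formal positive charge there, and N6 carries a formal negative charge.

Now take stock of what sits at the reacting atoms. The phenyl group stands on C8 at both ends of the path, and the methoxymethyl group stands on N6 at both ends. C1 has its carbonyl oxygen, while N7 and O4 carry no group of their own. None of the bonds inside the phenyl group or the methoxymethyl group is among those that change.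

How far a bond has come means the share that it has made of its change in Wiberg bond order between the path's two ends; energies are electronic, at B3LYP-D3(BJ)/def2-SVP, in the gas phase, counted from the minimum at the reactant end of the path. The barrier comes to 52.2 kcal/mol, the reaction energy to +40.8 kcal/mol. The saddle point in numbers: C8-O4 2.46 Å (bond order 0.11) and N6-C1 1.66 Å (bond order 0.63). 67%: so far, on the mean, the two breaking bonds have come at the saddle point; over 89 steps of the class, computed alike, the median is 70%, and the middle eight tenths run from 68% to 70%: this step lies at the lower edge of that span, within a point of its end. These steps split at their median reaction energy, +38.3 kcal/mol: the less uphill half has its saddle points at a median of 70%, the other half at 69%: within a point of each other: in this class the two halves do not part; this step is of the more uphill half. Beside two other classes computed alike, from the most downhill on, each with its median reaction energy and the median of how far the bonds have come at its saddle points: a 1,5-electrocyclisation of a C-vinyl nitrile ylide, 66 steps: -42.9 kcal/mol, 25%; a hetero-Diels-Alder reaction of a diene with a heterodienophile, 617 steps: -15.4 kcal/mol, 43%; this step's class, 89 steps: +38.3 kcal/mol, 70%. Over the steps of this step's class the bond in C8-O4's place is the further along at the saddle point in 99 of every 100, the one in N6-C1's place in 0; in 1 the two are level or no call can be made; in this step C8-O4 is the further along. Eight of ten or more of the steps of this step's class keep within 2 points of its median; allow for as much on a next step of the class.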